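A forecaster looking at this step could see the structures and which bonds change. It could see no energy, no distance and no charge. The step as drawn is `[BH3-:5][NH3+:1].C[C@@H](c1ccccc1F)[CH:4]=[O:9]>>[BH2:5][NH2:1].C[C@@H](c1ccccc1F)[CH2:4][OH:9]`. The step drawn here, read from left to right, is a transfer of two hydrogens from an amine borane to a carbonyl group. Partner A is `[BH3-:5][NH3+:1]`, which bears N1, B5, H5 and H1, and partner B is `C[C@H]([CH:4]=[O:9])c1ccccc1F`, which bears C4 and O9.

What can be read off the drawing? N1 and B5 are bonded to each other, N1 carries H1 and B5 carries H5. C4 is the carbonyl carbon, double-bonded to O9, and it is joined to a carbon that bears a methyl group and a fluorinated phenyl ring. Two bonds must form, H1-O9 and H5-C4, and two must break, H1-N1 and B5-H5. C4-O9 drops to a single bond.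

What could be reasoned from this alone? The forecaster reasoned that the groups beyond C4 would not be conjugated with the carbonyl. It judged that mild withdrawal by the fluoroaryl group and the added branching would roughly cancel. It concluded that this would be a fairly typical unactivated aldehyde. It guessed a barrier for such an aldehyde.

The forecaster reasoned that B5-H5 would be the weaker bond of the two that break. It reasoned that building H5-C4 would put negative charge on O9 and that O9 would then pull H1 from N1. It expected H5-C4 to be well advanced and H1-O9 to lag at the transition state. It guessed a distance for each of these two forming bonds. The forecaster assumed a downhill step with the heavy atoms little moved and both hydrogens roughly midway. It concluded that the transition state would be central.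

Each of these claims needs its own number, and the sceptic's first question is simpler: is there one saddle point, or an intermediate on the way? The calculation finds that the path runs in one stage, and the saddle point carries a single imaginary frequency of 716i cm-1.

What has to be settled before any energy can be read? Unless something else is named, an energy here is an electronic energy at ωB97M-V/def2-TZVP on geometries from B3LYP-D3(BJ)/def2-SVP in the gas phase, and a barrier is counted from the separated molecules. How much energy separates the two sides? The computed answer is a reaction energy in electronic energy between the separate, relaxed molecules of the two sides at ωB97M-V/def2-TZVP//B3LYP-D3(BJ)/def2-SVP in the gas phase that comes to -24.0 kcal/mol. And how high is the climb on the way there? The step faces a 4.2 kcal/mol barrier in electronic energy above the separated molecules at ωB97M-V/def2-TZVP//B3LYP-D3(BJ)/def2-SVP in the gas phase. The blind forecast of 22.0 kcal/mol for the barrier in electronic energy above the separated molecules at ωB97M-V/def2-TZVP//B3LYP-D3(BJ)/def2-SVP in the gas phase lies 17.8 kcal/mol over the calculated value.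

What is paid for at that saddle point, and what comes back? The electronic distortion energy of partner A at B3LYP-D3(BJ)/def2-SVP in the gas phase, 17.7 kcal/mol, is larger than that of partner B, 15.0 kcal/mol. Set against these stands an electronic interaction energy of -34.2 kcal/mol between the two distorted partners at the transition state at B3LYP-D3(BJ)/def2-SVP in the gas phase. Which pairing of frontier orbitals has the narrower spacing? The gap from the HOMO of partner B to the LUMO of partner A at B3LYP-D3(BJ)/def2-SVP, 6.9 eV, is larger than the gap from the HOMO of partner A to the LUMO of partner B at B3LYP-D3(BJ)/def2-SVP, 6.3 eV.

Now the geometry, one bond at a time. Where does H1 stand relative to O9? The path ends with an H1-O9 distance of 0.97 Å at the product end of the path, and the optimised structure has an H1-O9 distance of 1.39 Å at the transition state. The forecast of 1.25 Å for H1-O9 is 0.14 Å shorter than the calculated value. And where does H5 stand relative to C4? The path ends with an H5-C4 distance of 1.11 Å at the product end of the path, and the same structure has an H5-C4 distance of 1.41 Å at the transition state. The forecast of 1.35 Å for H5-C4 is 0.06 Å shorter than the calculated value and counts as a hit.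

What of the two bonds that must break? On the nitrogen side the path starts from an H1-N1 distance of 1.04 Å at the reactant end of the path, and the saddle point has an H1-N1 distance of 1.14 Å at the transition state. On the boron side it starts from a B5-H5 distance of 1.23 Å at the reactant end of the path, and the saddle point has a B5-H5 distance of 1.35 Å at the transition state.

A distance alone gives no common scale across different bonds, so a measure of progress has to be named. Bond orders are Wiberg bond orders in the IAO basis and charges are IAO charges, at B3LYP-D3(BJ)/def2-SVP. On that scale, H1-O9 has covered 26% of the way to its product bond order at the transition state, and H1-N1 has covered 26% of the way to its product bond order. For the hydrogen on boron, H5-C4 has covered 42% of the way to its product bond order, and B5-H5 has covered 45% of the way to its product bond order. Beside these stand C4-O9 with a bond order of 1.40 and B5-N1 with a bond order of 0.90. Across the whole step, the four forming and breaking bonds have made 35% of their change in bond order on average, with a synchronicity of 0.83 at the transition state. As to the look of the transition state, the blind forecast that the transition state would be central does not hold: the transition state is early.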